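Question: which bonds does the step `CS(=O)(=O)[C-:6]([N+:8](C)=[CH2:7])[C:4](C)=[O:1]>>CS(=O)(=O)[C:6]1=[C:4](C)[O:1][CH2:7][N:8]1C` make and unmake, and between which atoms?

A methylsulfonyl group sits on C6, the carbon with the formal negative charge, and a methyl group sits on N8, the nitrogen with the formal positive charge; a second methyl group sits on C4, the carbonyl carbon of the acetyl group. As drawn, from left to right, this step is a ring closure of an acyl azomethine ylide to a 4-oxazoline.

The reactant is one open-chain molecule that carries its two opposite formal charges on the neighbouring atoms C6 and N8. Its N8-C7 bond is drawn double, with C7 as a methylene end, and O1 is the carbonyl oxygen, bonded to C4 alone. The product is one molecule with no formal charges, built on a five-membered ring of O1, C7, N8, C6 and C4. The one bond that is new on the product side is C7-O1, which joins the methylene end to the carbonyl oxygen and closes the ring. As drawn, no pair of bonded atoms comes apart. N8-C7 drops to a single bond, C4-O1 drops to a single bond, and C6-C4 rises to a double bond. On the product side, O1 is a ring oxygen with single bonds to C4 and C7.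

Both reaction energies are differences between the reactant and the product, each at its lowest located minimum, product side less reactant side; the class is one in which one molecule becomes another; a single level serves throughout, B3LYP-D3(BJ)/def2-SVP in the gas phase, for geometries and harmonic frequencies too. The electronic reaction energy of this step, -12.3 kcal/mol, becomes -10.8 kcal/mol with zero-point energy: the correction amounts to +1.5 kcal/mol. Every vibration keeps some energy even at absolute zero, its zero-point energy, and the correction is the change of that energy; no molecule is gained or lost here, so the correction reflects stiffer or softer vibrations, not more or fewer of them. For the 17,607 computed steps of whatever class in which one molecule becomes another, the largest with 26 non-hydrogen atoms, the corrections centre on a median of 0.0 kcal/mol, with four in five between -0.9 kcal/mol and +1.9 kcal/mol; so the rule by the count of molecules reads, for a step of no known class: its electronic reaction energy unchanged, with 1.9 kcal/mol as the margin. Narrowed to this class (55 counted steps) the median correction is +1.1 kcal/mol and four in five fall between +0.9 kcal/mol and +1.3 kcal/mol; this step lies over that range. On a further step of the class the estimate of the reaction energy with zero-point energy is its electronic reaction energy plus 1.1 kcal/mol, with a margin of 0.2 kcal/mol, that range's farthest reach from its median, which covers at least four in five of the counted steps; such a margin covers the correction alone and says nothing of how accurate either reaction energy is. Here the rule by the count of molecules leaves -12.3 kcal/mol as it stands, and the calculation gives -10.8 kcal/mol: a gap of 1.5 kcal/mol, inside that rule's margin of 1.9 kcal/mol. With the class known, -12.3 kcal/mol plus 1.1 kcal/mol comes to -11.2 kcal/mol, which leaves 0.4 kcal/mol to the computed -10.8 kcal/mol, outside the class's margin of 0.2 kcal/mol; on this step the class's rule is the closer of the two.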